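`c1cc(/[CH:3]=[CH:5]/[CH:7]=[CH:9]\[CH:4]=[CH2:8])ccn1`

The labels C3, C5, C7, C9, C4 and C8 mark the chain whose bonds have to be made and broken: `c1cc(/[CH:3]=[CH:5]/[CH:7]=[CH:9]\[CH:4]=[CH2:8])ccn1>>c1cc([C@H:3]2[CH2:8][CH:4]=[CH:9][CH:7]=[CH:5]2)ccn1`. As drawn, from left to right, this step is a 6 pi electrocyclic ring closure. The reactant is an open chain of six carbons, running C3, C5, C7, C9, C4, C8, with three double bonds drawn in alternation with two single bonds. C5-C3, C9-C7 and C8-C4 are the double bonds; C7-C5 and C4-C9 are the single ones. One end of the chain, C3, carries a hydrogen and a pyridine ring, attached through the ring carbon opposite the nitrogen. The other end, C8, is a methylene end with two hydrogens and no substituent. The inner carbons C5, C7, C9 and C4 carry one hydrogen each. As drawn, C5 and C4 stand cis across C9-C7, while C7 and the pyridine ring stand trans across C5-C3.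

The one bond to be made is C8-C3, which joins the two ends of the chain. No bond breaks outright in the drawing. C8-C4, C9-C7 and C5-C3 each drop to a single bond, and C4-C9 and C7-C5 each rise to a double bond. No bond of the pyridine ring changes. The product has one new ring of six carbons, closed by C8-C3. In it C3 now bears the pyridine ring and one hydrogen and is a stereocentre, drawn with one configuration, and C8 keeps its two hydrogens as a ring methylene between C3 and C4.

Counted from the reactant at its lowest located minimum: electronic energies, gas phase, geometries from B3LYP-D3(BJ)/def2-SVP throughout. The barrier of this step: 28.1 kcal/mol at B3LYP-D3(BJ)/def2-SVP; 29.4 kcal/mol at ωB97M-V/def2-TZVP; the move, +1.3 kcal/mol. That move has a median of +1.8 kcal/mol in its class (171 steps computed alike) and runs from +1.0 kcal/mol to +3.1 kcal/mol in eight of ten: this step lies inside that span. In eight of ten or more of these steps the class's median, added to the barrier at B3LYP-D3(BJ)/def2-SVP, gave the barrier at ωB97M-V/def2-TZVP to within 1.3 kcal/mol: on a next step of the class computed alike allow for that much. On this step itself 28.1 kcal/mol with the median added gives 29.9 kcal/mol, 0.5 kcal/mol from the 29.4 kcal/mol at ωB97M-V/def2-TZVP: within that allowance.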